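The forecaster could see the structures and the bonds that change. It could see the level, the medium and the question asked. It could not see a single number of the calculation. I start where it started, with the drawing: `O=C1CC[N+:8](=[CH2:5])[N-:9]1.Br[C:2]#[CH:7]>>O=C1CC[N:8]2[CH2:5][C:2](Br)=[CH:7][N:9]12`.

The step drawn here, read from left to right, is a 1,3-dipolar cycloaddition of an azomethine imine to an alkyne.

Partner A is `[CH2:5]=[N+:8]1CCC(=O)[N-:9]1`, which bears C5, N8 and N9, and partner B is `[CH:7]#[C:2]Br`, which bears C2 and C7.

I read the drawing atom by atom. C5 is a methylene carbon, double-bonded to N8. N8 carries the positive charge and N9 carries the negative one. Partner A holds one five-membered ring, with a carbonyl group in it. N9 sits between N8 and the carbonyl carbon. Partner B is a short alkyne. C2 bears the bromine and C7 bears the hydrogen. Two bonds form: C5-C2 and N9-C7. C5-N8 drops to a single bond. C2-C7 is triple in partner B and double in the product. The product holds two five-membered rings that share a bond. I commit to that reading and move on.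

Now I follow the forecaster. It thought N9 would be rich in electrons. It reasoned that the carbonyl group would temper that richness. It judged that partner B would be neither strongly activated nor strongly deactivated. The forecaster concluded that the orbital match would be moderate. The barrier was expected to go with that match.

Next come the two new bonds. The forecaster reasoned that the methylene end would be flexible. It assumed that N9 would be delocalized and slow to pyramidalize. It thought the bromine on C2 would polarize the alkyne and let C2 couple well with C5. The forecaster expected C5-C2 to be the more advanced bond at the saddle point. N9-C7 was expected to be somewhat longer there.

One question remains, the place of the saddle point on the path. The forecaster reasoned that the step would be strongly exothermic because two new sigma bonds would form at the cost of weaker pi bonding. It expected an early transition state for that reason. Both forming bonds should still be long against their final values.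

Now I turn to the calculation. Energies are given in electronic energy at ωB97M-V/def2-TZVP//B3LYP-D3(BJ)/def2-SVP in the gas phase and a barrier is counted from the separated molecules, unless something else is named.

How high is the climb? First comes a barrier that comes to 4.9 kcal/mol in electronic energy above the separated molecules at B3LYP-D3(BJ)/def2-SVP in the gas phase.

What goes into that figure? The electronic distortion energy of partner A at B3LYP-D3(BJ)/def2-SVP in the gas phase, 9.5 kcal/mol, and that of partner B, 10.3 kcal/mol, are about the same.

Against those two costs stands an electronic interaction energy of -14.9 kcal/mol between the two distorted partners at the transition state at B3LYP-D3(BJ)/def2-SVP in the gas phase.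

The 9.5 kcal/mol of electronic energy to distort partner A, the 10.3 kcal/mol of electronic energy to distort partner B and the electronic interaction energy of -14.9 kcal/mol between them add up to the barrier of 4.9 kcal/mol in electronic energy above the separated molecules at B3LYP-D3(BJ)/def2-SVP in the gas phase.

For the final figure I have a barrier that comes to 8.9 kcal/mol in electronic energy above the separated molecules at ωB97M-V/def2-TZVP//B3LYP-D3(BJ)/def2-SVP in the gas phase.

The blind forecast of 16.0 kcal/mol for the barrier in electronic energy above the separated molecules at ωB97M-V/def2-TZVP//B3LYP-D3(BJ)/def2-SVP in the gas phase came out 7.1 kcal/mol too high.

The whole step then carries a reaction energy that comes to -63.8 kcal/mol in electronic energy between the separate, relaxed molecules of the two sides at ωB97M-V/def2-TZVP//B3LYP-D3(BJ)/def2-SVP in the gas phase.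

I go to the saddle point itself. The path has a single stage.

The optimised structure has C5-C2 measuring 2.24 Å at the transition state.

The forecast of 2.20 Å for C5-C2 came out 0.04 Å too short, which counts as a hit.

I take the other new bond next. Here the structure shows N9-C7 measuring 2.29 Å.

The forecast of 2.50 Å for N9-C7 came out 0.21 Å too long.

For scale, the finished ring has C5-C2 measuring 1.52 Å at the product end of the path and N9-C7 measuring 1.38 Å.

Lengths alone do not finish the job, so I add bonding. Bond orders are Wiberg bond orders in the IAO basis and charges are IAO charges, at B3LYP-D3(BJ)/def2-SVP.

The two forming bonds carry a bond order of 0.30 for C5-C2 at the transition state and a bond order of 0.25 for N9-C7.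

The two multiple bonds of the drawing stand at a bond order of 1.43 for C5-N8 and a bond order of 2.52 for C2-C7.

I put those orders on a scale. C5-C2 has covered 30% of the way to its product bond order. N9-C7 has covered 22% of the way to its product bond order. On average the two forming bonds stand at 26% of their change in bond order.

I check the charge between the partners. Partner A has given up 0.09 e of charge at the transition state, and partner B has taken up 0.09 e of charge at the transition state.

That leaves the place of the saddle point on the path. The blind forecast that the transition state would be early holds: the saddle point is early.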